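Let us start with the bonds, and you can follow them on the labelled reaction `Fc1cccc([N:2]=[N+:3]=[N-:6])c1.C[C:8]#[C:9]Br>>C[c:8]1[n:2](-c2cccc(F)c2)[n:3][n:6][c:9]1Br`. N2-C8 forms, and N6-C9 forms. Those are the only bonds that the drawing adds, and no bond is cut outright. Now look at who brings what. The azide `Fc1cccc([N:2]=[N+:3]=[N-:6])c1` carries a chain of three nitrogen atoms. N2 is the one attached to the fluorinated phenyl ring, N3 sits in the middle with the formal positive charge, and N6 is the terminal atom with the formal negative charge. The alkyne `C[C:8]#[C:9]Br` has a methyl group on C8 and a bromine atom on C9. What comes out? The product `C[c:8]1[n:2](-c2cccc(F)c2)[n:3][n:6][c:9]1Br` holds a five-membered ring, in which N2, N3, N6, C9 and C8 follow one another. The aryl group stays on N2, so the methyl carbon C8 ends up as its neighbour in the ring, and the bromine-bearing C9 is joined to N6.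

That leaves you with several questions. Where on the path does the transition state lie? How far have the two new bonds come when the system gets there? Do the bond changes run in a single sweep or in separate stages? And how high is the climb?

You need two conventions in hand for this walk. On energies, the level is B3LYP-D3(BJ)/def2-SVP in the gas phase and the energies are given in electronic energy, unless something else is named; a barrier is counted from the complex of the two partners. On bonding, by bond order is meant the Wiberg bond order in the IAO basis, by charge the IAO charge.

Begin at the reactant end and look at the two gaps between nitrogen and carbon: at 1% of the stretch of the path in which the bonds change the electronic energy at B3LYP-D3(BJ)/def2-SVP in the gas phase is 16.4 kcal/mol above the complex of the two partners, with N2-C8 at 2.52 Å (bond order 0.07), N6-C9 at 2.50 Å (0.07). Keep your eye on those same two distances as you move on. Where does the energy reach its top? In the calculation, the transition state comes at 27% of the stretch of the path in which the bonds change. What does the molecule look like there? Again you read the two contacts: at 27% of the stretch of the path in which the bonds change the electronic energy at B3LYP-D3(BJ)/def2-SVP in the gas phase is 22.7 kcal/mol above the complex of the two partners, with N2-C8 at 2.29 Å (bond order 0.23), N6-C9 at 2.14 Å (0.31). Which of the two has come further at that point? The computed bond orders say that N6-C9 and N2-C8 are about equally far along at the transition state. And how do you place this saddle point on the way from reactants to product? Here judged by how far the bond changes have come, the transition state is early.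

How high is the climb, then? The path itself has a barrier in electronic energy above the complex of the two partners at B3LYP-D3(BJ)/def2-SVP in the gas phase that comes to 22.7 kcal/mol. On the same geometries, the second method yields a barrier in electronic energy above the complex of the two partners at ωB97M-V/def2-TZVP//B3LYP-D3(BJ)/def2-SVP in the gas phase that comes to 26.5 kcal/mol.

Past the top, ask where each new bond reaches its midpoint. For the bond at the methyl-bearing carbon, N2-C8 is half changed at 60% of the stretch of the path in which the bonds change. For the bond at the bromine-bearing carbon, N6-C9 is half changed at 50% of that stretch. Is there any pause between them, any second episode? As the calculation has it, along the path the bonds change in one stage.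

Finally, go to the product end and look once more at the two bonds that close the ring: at 98% of the stretch of the path in which the bonds change the electronic energy at B3LYP-D3(BJ)/def2-SVP in the gas phase is 42.5 kcal/mol below the complex of the two partners, with N2-C8 at 1.50 Å (bond order 1.12), N6-C9 at 1.38 Å (1.27).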